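`C[C@H:8]1[CH:7]=[C:9](C2CCC2)[CH2:1][S:6]1(=O)=O`

What does exchanging the cyclobutyl group on C9 for a phenyl group do to the loss of sulfur dioxide from this ring?

Both reactants, `C[C@H:8]1[CH:7]=[C:9](C2CCC2)[CH2:1][S:6]1(=O)=O` and `C[C@H:8]1[CH:7]=[C:9](c2ccccc2)[CH2:1][S:6]1(=O)=O`, are five-membered rings with two oxygens on sulfur. In each, S6 is bonded to C1, a methylene carbon, and to C8, which carries a methyl group. C7 and C9 are joined by the ring double bond, and C9 carries the group that varies. In the reaction C8-S6 and C1-S6 break, and sulfur dioxide leaves. C7-C9 drops to a single bond, C8-C7 rises to a double bond and C9-C1 rises to a double bond, which gives a diene. The varied group stands on C9, next to C1, and neither breaking bond touches C9.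

From the structures, the forecaster reasoned that a phenyl group on C9 would extend the delocalization of the forming diene. It expected this help to lower the energy of the product and to be partly felt at the transition state. A cyclobutyl group should offer no comparable conjugation. The forecaster concluded that the phenyl member would have the lower barrier. It reasoned that the gap would stay slight, since a group one atom removed from the breaking bonds should act weakly.

Energies are given in electronic energy at ωB97M-V/def2-TZVP//B3LYP-D3(BJ)/def2-SVP in the gas phase, unless something else is named, and a barrier is counted from the reactant at its lowest located minimum. On the order of the two members, the blind forecast that the phenyl member would have the lower barrier holds: the barrier in electronic energy above the reactant at its lowest located minimum at ωB97M-V/def2-TZVP//B3LYP-D3(BJ)/def2-SVP in the gas phase for the phenyl member, 32.5 kcal/mol, is lower than that for the cyclobutyl member, 34.5 kcal/mol. The blind forecast of 1.5 kcal/mol for the gap by which the phenyl member would lie below the other, both barriers taken in electronic energy above the reactant at its lowest located minimum at ωB97M-V/def2-TZVP//B3LYP-D3(BJ)/def2-SVP in the gas phase, came out 0.5 kcal/mol too small, which counts as a hit. In the calculation, the barrier in electronic energy above the reactant at its lowest located minimum at ωB97M-V/def2-TZVP//B3LYP-D3(BJ)/def2-SVP in the gas phase of the phenyl member lies 2.0 kcal/mol below that of the cyclobutyl member.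

The transition states come next. The group on C9 stands next to C1, and the bonds to ask about are C1-S6 and C8-S6. The bond orders are of Wiberg's kind, in the IAO basis and the charges are IAO charges, at B3LYP-D3(BJ)/def2-SVP. At the transition state of the cyclobutyl member, C1-S6 is less advanced than C8-S6. Turning to the second reaction, at the transition state of the phenyl member, C8-S6 is further along than C1-S6. Along the path as a whole, the transition state is central in both members. Beyond these two bonds taken singly, the two members are about the same in the mean share of their change in bond order that the two breaking bonds have made, the charge on C8, the charge on C1, the charge on S6 and the synchronicity, all at the transition state.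

The step ends at the diene and sulfur dioxide, and here the reaction energy in electronic energy between the separate, relaxed molecules of the two sides at ωB97M-V/def2-TZVP//B3LYP-D3(BJ)/def2-SVP in the gas phase for the cyclobutyl member, 18.8 kcal/mol, and that for the phenyl member, 18.5 kcal/mol, are about the same. Last comes the pair of barriers from the method used for the geometries, where the barrier in electronic energy above the reactant at its lowest located minimum at B3LYP-D3(BJ)/def2-SVP in the gas phase for the cyclobutyl member, 19.7 kcal/mol, and that for the phenyl member, 19.7 kcal/mol, are about the same.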